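Start with the drawing: `CC/[CH:3]=[CH:6]/[CH:5]=[CH2:4].O=C[C:9](F)=[CH2:7]>>CC[C@@H:3]1[CH:6]=[CH:5][CH2:4][CH2:7][C@:9]1(F)C=O`. C3 carries the ethyl group, while C4 is a bare methylene end. On the other molecule, C9 carries both a fluorine and the formyl group, and C7 is a methylene end. As drawn, from left to right, this step is a Diels-Alder reaction. C4-C7 forms and C3-C9 forms, which closes a six-membered ring. C5-C6 rises to a double bond, while C4-C5, C6-C3 and C7-C9 each drop to a single bond. The transition state taken up here is the endo one, with the formyl group's carbonyl s-cis to the C7-C9 double bond, and its reacting atoms form a ring of six atoms.

The forecaster reasoned that the aldehyde group would lower the empty orbital of its alkene, and that the ethyl group would raise the filled orbital of the diene. It judged the electronic match to be decent. The new quaternary carbon at C9 was expected to add a cost. The forecaster thought the fluorine would give little net activation. For the end of the step, the forecaster reasoned that trading two pi bonds for two sigma bonds should release much energy. It expected the lost conjugation between the carbonyl and the alkene to shave that gain slightly.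

Now to the calculation: the level is ωB97M-V/def2-TZVP//B3LYP-D3(BJ)/def2-SVP in the gas phase, the energies are given in electronic energy and a barrier is counted from the separated molecules, unless something else is named. The saddle point stands at a barrier that comes to 16.2 kcal/mol above the separated molecules, in electronic energy at ωB97M-V/def2-TZVP//B3LYP-D3(BJ)/def2-SVP in the gas phase. As to the height of the climb, the blind forecast of 19.0 kcal/mol for the barrier in electronic energy above the separated molecules at ωB97M-V/def2-TZVP//B3LYP-D3(BJ)/def2-SVP in the gas phase was 2.8 kcal/mol too high.

With zero-point energy in the count, the calculation has a barrier that comes to 18.1 kcal/mol above the separated molecules, in electronic energy with zero-point energy at ωB97M-V/def2-TZVP//B3LYP-D3(BJ)/def2-SVP in the gas phase. Next in line stands a barrier that comes to 17.4 kcal/mol above the separated molecules, in enthalpy at ωB97M-V/def2-TZVP//B3LYP-D3(BJ)/def2-SVP in the gas phase. The free energy of activation is the difference in free energy between the saddle point and the starting molecules, the quantity that enters the rate. For that quantity the calculation reports a barrier that comes to 31.0 kcal/mol above the separated molecules, in free energy (harmonic, 1 atm) at ωB97M-V/def2-TZVP//B3LYP-D3(BJ)/def2-SVP in the gas phase. Another treatment of the low modes yields a barrier that comes to 31.7 kcal/mol above the separated molecules, in free energy (low modes after Grimme, 1 atm) at ωB97M-V/def2-TZVP//B3LYP-D3(BJ)/def2-SVP in the gas phase. A change of standard state yields a barrier that comes to 29.1 kcal/mol above the separated molecules, in free energy (harmonic, 1 M) at ωB97M-V/def2-TZVP//B3LYP-D3(BJ)/def2-SVP in the gas phase, and with both changes there is a barrier that comes to 29.8 kcal/mol above the separated molecules, in free energy (low modes after Grimme, 1 M) at ωB97M-V/def2-TZVP//B3LYP-D3(BJ)/def2-SVP in the gas phase.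

The two molecules also meet in a complex, which is a starting point of its own. From that minimum the calculation counts a barrier that comes to 18.0 kcal/mol above the complex of the two partners, in electronic energy at ωB97M-V/def2-TZVP//B3LYP-D3(BJ)/def2-SVP in the gas phase. The same minimum carries a barrier that comes to 22.0 kcal/mol above the complex of the two partners, in free energy (harmonic, 1 atm) at ωB97M-V/def2-TZVP//B3LYP-D3(BJ)/def2-SVP in the gas phase. For the distance between the two zeros, counted from the complex of the two partners the barrier in electronic energy at B3LYP-D3(BJ)/def2-SVP in the gas phase is 3.8 kcal/mol higher than counted from the separated molecules. One caution: in a basis of this size each partner borrows the other's basis functions once the two are close, which lowers the complex and the transition state by a few kcal/mol against the separated molecules (basis-set superposition).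

The step delivers a reaction energy of -46.2 kcal/mol between the separate, relaxed molecules of the two sides, in electronic energy at ωB97M-V/def2-TZVP//B3LYP-D3(BJ)/def2-SVP in the gas phase. The blind forecast of -38.0 kcal/mol for the reaction energy in electronic energy between the separate, relaxed molecules of the two sides at ωB97M-V/def2-TZVP//B3LYP-D3(BJ)/def2-SVP in the gas phase was 8.2 kcal/mol too high. The path shows a reaction energy of -41.1 kcal/mol between the minima at the two ends of the path, in electronic energy at ωB97M-V/def2-TZVP//B3LYP-D3(BJ)/def2-SVP in the gas phase. It also shows a reaction energy of -36.0 kcal/mol between the minima at the two ends of the path, in electronic energy at B3LYP-D3(BJ)/def2-SVP in the gas phase.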